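Here is the compound as drawn: `[cH:6]1s[cH:12][c:5]([c:1]1-[c:9]1[cH:8]ccc2ccc[cH:3][c:7]21)-[c:11]1[cH:10]c(c(OC)c(c1)OC)OC`. Start at the methoxy groups, which sit side by side on a benzene ring. That ring is bonded through C11 to C5 of a thiophene, and the thiophene carbon beside it, C1, carries a naphthalene through C9. The bond C1-C9 is the moving part, with the thiophene on one side and the naphthalene on the other. The step is the passage of two joined aromatic rings through a common plane. Of the four atoms beside the axis, C6 bears a hydrogen, C5 bears an aryl ring, C8 bears a hydrogen and C7 belongs to a fused ring. The origin of the energies and geometries is OrbMol v2 (a neural network potential).

The forecaster set the remote methoxy groups aside and looked at the form with both rings flat, where contacts appeared on each side of the axis at once. On one side, the forecaster saw H3, held rigidly beside C7, pointing at H6 on C6, a real squeeze between hydrogens even with the thiophene splaying its outer angles. On the other side, H8 on C8 ran into the aryl ring on C5, but that ring could turn away and present its face, so the forecaster treated it as a moderately sized group and not a rigid blocker. Bending at C1-C9 and puckering of the rings seemed likely to relieve part of both contacts, and some conjugation regained in the flat form offset a little more. The forecaster therefore settled on a moderate barrier, clearly above that of a plain thienyl naphthalene and well below that of a locked atropisomer. For the starting form, the forecaster reasoned that the peri hydrogen and the neighbouring aryl ring pushed the naphthalene well out of the thiophene plane. The splayed thiophene substituents and leftover conjugation, the forecaster judged, kept it short of a right angle.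

Now the calculation. At the top of the barrier C5 faces C8 and C6 faces C7. The angle between the two ring planes moves from about 75° through 6° at the top of the barrier to about 80°. For the twist at the start the guess stood at 63°, about 12° too narrow. At the top of the barrier the torsion angle C5-C1-C9-C7 comes to 171°. At the top of the barrier, where C5 meets C8, C11···H8 is down to 2.17 Å. At the top of the barrier, where C6 meets C7, H6···H3 is down to 1.69 Å. The angle C1-C9-C7 runs from 121° through 125° at the top of the barrier to 121°. The potential stands in for ωB97M-V with def2-TZVPD. C1-C9 is 1.49 Å in the starting form, 1.50 Å at the top of the barrier and 1.49 Å in the final form. A turn about C11-C5 comes with the motion. The measure is gas-phase electronic energy, from the first minimum. The path crosses a saddle point 15.6 kcal/mol above the start. The path was followed from one starting conformer. The forecast of 11.0 kcal/mol for the barrier ended up 4.6 kcal/mol too low. End minus start comes to 0.0 kcal/mol, and the two count as level. A second flat form, C5 beside C7, was left out.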